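Reading the drawing for the groups on and next to the reacting atoms: `CC(C)(C)[C@@H:3]([CH:7]=[CH2:4])[O:6][C:2](C(F)(F)F)=[NH:5]>>CC(C)(C)/[CH:3]=[CH:7]/[CH2:4][NH:5][C:2](C(F)(F)F)=[O:6]`. The step drawn here, read from left to right, is a [3,3]-sigmatropic rearrangement of an allylic imidate to an amide (the Overman type).

C3 carries a tert-butyl group, one hydrogen, O6 and C7. It is a stereocentre in the reactant as drawn. C7 is the inner carbon of the vinyl group, with one hydrogen, and C4 is the methylene end of that group, with two hydrogens. O6 links C3 to C2. C2 is the imidate carbon: it bears the trifluoromethyl group, a single bond to O6 and a double bond to N5, and N5 carries one hydrogen. The reactant therefore holds a chain of six atoms, running N5, C2, O6, C3, C7, C4, with a double bond at each end. The tert-butyl group sits on C3 and the trifluoromethyl group on C2, both on inner atoms of that chain.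

Across the step, N5-C4 forms, joining the two ends of the chain, and O6-C3 breaks in the middle of it. C2-O6 rises to a double bond and N5-C2 drops to a single bond. C3-C7 rises to a double bond and C7-C4 drops to a single bond. At the saddle point the calculation has these six reacting atoms as a ring, in a chair shape.

New in the product are the carbonyl group at C2, which keeps the trifluoromethyl group, the amide nitrogen N5 bonded to the methylene carbon C4, and the alkene C3-C7, drawn trans, with the tert-butyl group on C3. The stereocentre at C3 is gone.

Gas phase, electronic energies, barriers from the reactant at its lowest located minimum; the geometries come from B3LYP-D3(BJ)/def2-SVP. Between B3LYP-D3(BJ)/def2-SVP and B3LYP-D3(BJ)/def2-TZVP this step's barrier moves by -1.3 kcal/mol: from 29.3 kcal/mol to 28.0 kcal/mol. Its class, 85 steps computed alike, has a median of -1.3 kcal/mol for that change, with eight of ten from -2.3 kcal/mol to -0.1 kcal/mol: this step lies inside that span. In eight of ten or more of these steps the class's median, added to the barrier at B3LYP-D3(BJ)/def2-SVP, gave the barrier at B3LYP-D3(BJ)/def2-TZVP to within 1.2 kcal/mol: on a next step of the class computed alike allow for that much. Held against this step: the sum, 28.0 kcal/mol, lies 0.0 kcal/mol from the barrier at B3LYP-D3(BJ)/def2-TZVP, 28.0 kcal/mol: inside the allowance.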